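`COC(=O)C[C:7]#[N+:6][S-:9].O=C[CH:8]=[CH2:3]>>COC(=O)C[C:7]1=[N:6][S:9][C@H:8](C=O)[CH2:3]1`

`COC(=O)C[C:7]#[N+:6][S-:9].c1coc([CH:8]=[CH2:3])n1>>COC(=O)C[C:7]1=[N:6][S:9][C@H:8](c2ncco2)[CH2:3]1`

Each of the two reactions drawn here, read from left to right, is a 1,3-dipolar cycloaddition of a nitrile sulfide to an alkene.

Both the formyl member and the oxazol-2-yl member start from the same nitrile sulfide, which carries a methyl ester group on a methylene carbon. That methylene carbon is bonded to C7, C7 is triply bonded to N6, and N6 is bonded to S9. As drawn, N6 bears the positive formal charge and S9 the negative one. Each alkene has a terminal methylene carbon, C3, doubly bonded to C8. In both reactions two bonds form, C7-C3 and S9-C8. C3-C8 drops to a single bond, and C7-N6, triple on the left of the arrow, is drawn double on the right. No bond is drawn as breaking outright, and N6 and S9 stay bonded to each other.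

The one group that is changed stands on C8, an atom that gains a bond to S9. In the formyl member, C8 carries an aldehyde group. In the oxazol-2-yl member, C8 carries an oxazole ring, attached through the ring carbon that lies between the ring oxygen and the ring nitrogen. Each product is a neutral five-membered ring of C7, N6, S9, C8 and C3. In this ring, C7 holds the side chain with the ester group, C3 is a methylene carbon, and C8 holds the changed group.

Both levels use one set of geometries, optimised at B3LYP-D3(BJ)/def2-SVP; all barriers here are electronic energies in the gas phase; gaps of 1.0 kcal/mol or less are left uncalled; the zero of both barriers is the separated molecules. At M06-2X/def2-TZVP, the formyl member has a barrier of 5.7 kcal/mol and the oxazol-2-yl member one of 7.1 kcal/mol; the formyl member's is the lower by 1.4 kcal/mol. At ωB97M-V/def2-TZVP the calculation gives 4.4 kcal/mol for the formyl member and 5.4 kcal/mol for the oxazol-2-yl member; the gap, 1.0 kcal/mol, is too close to call. Between M06-2X/def2-TZVP and ωB97M-V/def2-TZVP the two barriers move by -1.3 kcal/mol (the formyl member) and -1.7 kcal/mol (the oxazol-2-yl member); the oxazol-2-yl member's barrier less the formyl member's makes a gap of +1.4 kcal/mol before the change and of +1.0 kcal/mol after, a move of 0.4 kcal/mol. For the 1,039 pairs counted in this class, which 586 reactions make up, the sizes of the moves have these medians: 1.3 kcal/mol for a barrier, 0.3 kcal/mol for a gap; for eight of ten gaps the move is 0.5 kcal/mol or less; counted over the 696 pairs whose gap is called at M06-2X/def2-TZVP: the same order at ωB97M-V/def2-TZVP in 641, the other order in none, too close to call in 55; this pair is one of those counted. Should a further pair of this class come up, take the gap at M06-2X/def2-TZVP as the estimate of the gap at ωB97M-V/def2-TZVP, usually to within 0.5 kcal/mol; a barrier by itself moves by 1.3 kcal/mol in the median, at least twice as far as a gap (0.3 kcal/mol); the 0.5 kcal/mol comes from the spread of the gaps' moves and says nothing of the error of either level. With 0.4 kcal/mol, the move of this pair's gap lies within the allowance of 0.5 kcal/mol; and the order that is called at M06-2X/def2-TZVP cannot be called at ωB97M-V/def2-TZVP.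

How often such an estimate holds was counted on some computed cases of the class; for further cases it may hold less often.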